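`COC(=O)[C:5]1=[C:4](OC)[CH2:2][S:8](=O)(=O)[CH2:6]1>>COC(=O)[C:5]([C:4](OC)=[CH2:2])=[CH2:6].O=[S:8]=O`

`CC[C:5]1=[C:4](OC)[CH2:2][S:8](=O)(=O)[CH2:6]1>>CC[C:5]([C:4](OC)=[CH2:2])=[CH2:6].O=[S:8]=O`

Taken from left to right as drawn, the one reaction is a cheletropic loss of sulfur dioxide from a 3-sulfolene to a diene and so is the other.

Common to the methoxycarbonyl member and the ethyl member is the kind of molecule on the left-hand side: a five-membered ring of C2, C4, C5, C6 and S8, with two doubly bonded oxygen atoms on S8, a methoxy group on C4 and a double bond between C4 and C5. The right-hand side of each reaction holds two molecules: sulfur dioxide, made up of S8 and its two oxygen atoms, and an open-chain diene with the carbon sequence C2, C4, C5, C6. The bonds C2-S8 and C6-S8 break, and the right-hand side has neither of them. C2-C4 rises to a double bond, C5-C6 rises to a double bond, and C4-C5 drops to a single bond. The one group that differs stands on C5: a methoxycarbonyl group in the methoxycarbonyl member, an ethyl group in the ethyl member. On both sides of each reaction it therefore sits on an atom whose bonds change. On the left-hand side C5 is a ring atom, with C6 between it and S8; on the right-hand side C5 is an inner carbon of the diene, with C6 as a terminal methylene.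

The level B3LYP-D3(BJ)/def2-SVP and electronic energy are common to the four reaction energies; the structures of reactants and products were optimised once, in the gas phase, and both media use them; either member's reaction energy is a difference between the separate, relaxed molecules of the two sides: right-hand side less left-hand side; lower means further towards the negative; at 1.0 kcal/mol or less apart, two reaction energies are too close to call.

In the gas phase, 6.3 kcal/mol is computed as the reaction energy of the methoxycarbonyl member, 5.5 kcal/mol as that of the ethyl member, 0.8 kcal/mol from each other: no lower member is named.

The methoxycarbonyl member has a reaction energy of 12.3 kcal/mol in a conductor-like polarizable continuum model of acetonitrile, the ethyl member one of 9.2 kcal/mol, so that the ethyl member lies 3.1 kcal/mol lower.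

The difference, the ethyl member's reaction energy less the methoxycarbonyl member's, is itself a reaction energy: that of a formal exchange, the ethyl member's reaction run forwards and the methoxycarbonyl member's run backwards.

The step from the gas phase to the conductor-like model of acetonitrile changes the reaction energy of the methoxycarbonyl member by +6.0 kcal/mol and that of the ethyl member by +3.7 kcal/mol; the difference was -0.8 kcal/mol and becomes -3.1 kcal/mol: a change of 2.3 kcal/mol.

From 285 reactions of this class 365 pairs were formed and counted: by size, reaction energies shift by 3.2 kcal/mol in the median and differences change by 0.5 kcal/mol; eight in ten differences change by no more than 0.9 kcal/mol; a lower member is named in the gas phase in 269 pairs; in the conductor-like model of acetonitrile that member stays lower in 258, gives way in none, and the call is too close in 11; this pair was itself counted.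

On a further pair from this class, no correction is applied: the difference in the gas phase is taken over in the conductor-like model of acetonitrile, and eight times out of ten that misses by 0.9 kcal/mol or less; the lower member stays the lower in 258 of 269 pairs that can be ranked; single reaction energies are shifted at least twice as much, 3.2 kcal/mol against 0.5 kcal/mol in the median; the counts compare one setting with the other and give no verdict on the continuum model.

For this pair the rule is off by 2.3 kcal/mol, a miss outside the 0.9 kcal/mol that covers eight pairs in ten; and a ranking is possible in the conductor-like model of acetonitrile (the ethyl member lower) but not in the gas phase.

How often such an estimate holds was counted on some computed cases of the class; for further cases it may hold less often.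

A basis as small as def2-SVP describes oxidised sulfur poorly. On the same geometries the more reliable ωB97M-V/def2-TZVP gives gas-phase reaction energies of +16.4 kcal/mol for the methoxycarbonyl member and +14.9 kcal/mol for the ethyl member.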